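Read as drawn, the case joins two small molecules: `[CH:1]#[N+:3][CH2-:5].CCN(C)[C:6]#[N:8]>>CCN(C)[C:6]1=[N:8][CH2:5][N:3]=[CH:1]1`. The step drawn here, read from left to right, is a 1,3-dipolar cycloaddition of a nitrile ylide to a cyano group. In the first molecule C1 carries one hydrogen and is triply bonded to N3, which bears the formal positive charge; N3 is singly bonded to C5, a methylene carbon with the formal negative charge. In the second, the cyano carbon C6 is bonded to an amine nitrogen bearing one ethyl and one methyl group, and the cyano nitrogen N8 is terminal. Two bonds form: C1-C6 joins the hydrogen-bearing end of the ylide to the cyano carbon, and C5-N8 joins its methylene end to the cyano nitrogen. C1-N3 and C6-N8 are triple in the reactants and double in the product, which carries no formal charges. The five-membered ring of the product runs C6, N8, C5, N3, C1. Every barrier is taken from the separated molecules; a solvent model enters by single points alone, on the geometries optimised in the gas phase; the barriers told here are electronic energies, all at B3LYP-D3(BJ)/def2-SVP. For this step the calculation gives a barrier of 6.4 kcal/mol in the gas phase and of 10.2 kcal/mol in a conductor-like polarizable continuum model of acetonitrile, and the shift is +3.8 kcal/mol. With 34 steps of this class counted, eight of ten shifts lie from +0.4 kcal/mol to +3.8 kcal/mol, around a median of +2.0 kcal/mol; this step is one of the counted; it lies at the upper edge of that span. Turning to a further step of this class, to get the barrier in the conductor-like model of acetonitrile, add 2.0 kcal/mol to the one in the gas phase, plus or minus 1.8 kcal/mol (so far does the span reach from its median); the margin is on the shift alone, not on how true the continuum model is; at 1.8 kcal/mol the margin is over half of the median's 2.0 kcal/mol: the rule says which way the barrier shifts rather than how far. On the present step 6.4 kcal/mol plus 2.0 kcal/mol comes out at 8.4 kcal/mol; in the conductor-like model of acetonitrile the calculation finds 10.2 kcal/mol, and that leaves 1.8 kcal/mol, inside the margin; without the 2.0 kcal/mol of the rule the gap is 3.8 kcal/mol.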